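When people quote "the barrier" of this step, which number do they mean, and how high is it?

Start with the drawn reaction, `O=[N+]([O-])c1cccc(/[CH:4]=[CH:1]\[CH2:5][O:3][C:8](C(F)(F)F)=[NH:2])c1>>O=[N+]([O-])c1cccc([C@H:4]([NH:2][C:8](C(F)(F)F)=[O:3])[CH:1]=[CH2:5])c1`, and read off the groups on the reacting atoms. C8 carries a trifluoromethyl group, C4 carries a ring with a nitro group on it, and C5 is a methylene joined to O3. Between the two sides, N2-C4 forms and O3-C5 breaks. C8-O3 rises to a double bond and N2-C8 drops to a single bond. C5-C1 rises to a double bond and C1-C4 drops to a single bond. At the transition state the reacting atoms form a ring of six atoms, in a chair.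

As drawn, from left to right, this step is a [3,3]-sigmatropic rearrangement of an allylic imidate to an amide (the Overman type).

From the structures one would expect a downhill step, because an imidate becomes an amide. The forecaster also expected the loss of the alkene's conjugation with the ring to give back part of that gain. The forecaster thought the trifluoromethyl group would make N2 a poorer nucleophile and O3-C5 easier to loosen. It reasoned that the ring on C4 would oppose positive charge there but offer conjugation to the allylic fragment. It expected the cis alkene to add a cost in the chair. The forecaster reasoned that these points should decide the height of the barrier.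

Now for your number. For this step, barriers are counted from the reactant at its lowest located minimum; unless something else is named they are given in electronic energy, in the gas phase, at ωB97M-V/def2-TZVP//B3LYP-D3(BJ)/def2-SVP. The calculation finds a 39.7 kcal/mol barrier in electronic energy above the reactant at its lowest located minimum at ωB97M-V/def2-TZVP//B3LYP-D3(BJ)/def2-SVP in the gas phase. For this climb, the blind forecast of 30.0 kcal/mol for the barrier in electronic energy above the reactant at its lowest located minimum at ωB97M-V/def2-TZVP//B3LYP-D3(BJ)/def2-SVP in the gas phase came out 9.7 kcal/mol too low.

You may also count from another starting point, the minimum that the path itself reaches on its reactant side. Measured from there, the same saddle point has a 30.0 kcal/mol barrier in electronic energy above the minimum at the reactant end of the path at ωB97M-V/def2-TZVP//B3LYP-D3(BJ)/def2-SVP in the gas phase.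

Next, keep the geometries and vary the level. With the saddle point and the minima on both sides kept as optimised at B3LYP-D3(BJ)/def2-SVP, the barrier in electronic energy above the reactant at its lowest located minimum in the gas phase comes to 35.1 kcal/mol at B3LYP-D3(BJ)/def2-SVP, 37.6 kcal/mol at B3LYP/6-31G(d), 41.4 kcal/mol at M06-2X/6-311+G(d,p), 42.3 kcal/mol at ωB97X-D/def2-SVP and 39.7 kcal/mol at ωB97M-V/def2-TZVP. Each of these can also be set against the geometry's own level. Going from B3LYP-D3(BJ)/def2-SVP to B3LYP/6-31G(d)//B3LYP-D3(BJ)/def2-SVP, in electronic energy in the gas phase, raises the barrier, counted from the reactant at its lowest located minimum, by 2.5 kcal/mol. In the same comparison, going from B3LYP-D3(BJ)/def2-SVP to M06-2X/6-311+G(d,p)//B3LYP-D3(BJ)/def2-SVP, in electronic energy in the gas phase, raises the barrier, counted from the reactant at its lowest located minimum, by 6.3 kcal/mol. Last of the three, going from B3LYP-D3(BJ)/def2-SVP to ωB97X-D/def2-SVP//B3LYP-D3(BJ)/def2-SVP, in electronic energy in the gas phase, raises the barrier, counted from the reactant at its lowest located minimum, by 7.2 kcal/mol.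

The surrounding medium is the final thing to vary. Going from the gas phase to a conductor-like polarizable continuum model of toluene at B3LYP-D3(BJ)/def2-SVP, in electronic energy, lowers the barrier, counted from the reactant at its lowest located minimum, by 1.9 kcal/mol, and going from the gas phase to the SMD (solvation model based on density) continuum model of toluene at B3LYP-D3(BJ)/def2-SVP, in electronic energy, lowers the barrier, counted from the reactant at its lowest located minimum, by 1.7 kcal/mol. For the other solvent, going from the gas phase to a conductor-like polarizable continuum model of acetonitrile at B3LYP-D3(BJ)/def2-SVP, in electronic energy, lowers the barrier, counted from the reactant at its lowest located minimum, by 3.5 kcal/mol, and going from the gas phase to the SMD (solvation model based on density) continuum model of acetonitrile at B3LYP-D3(BJ)/def2-SVP, in electronic energy, lowers the barrier, counted from the reactant at its lowest located minimum, by 3.8 kcal/mol.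

That leaves the question of where the step leads. The step has a reaction energy of -24.6 kcal/mol in electronic energy between the minima at the two ends of the path at ωB97M-V/def2-TZVP//B3LYP-D3(BJ)/def2-SVP in the gas phase. The same minima show a reaction energy of -25.6 kcal/mol in electronic energy between the minima at the two ends of the path at B3LYP-D3(BJ)/def2-SVP in the gas phase. The two sides have a reaction energy of -14.9 kcal/mol in electronic energy between the separate, relaxed molecules of the two sides at ωB97M-V/def2-TZVP//B3LYP-D3(BJ)/def2-SVP in the gas phase. The blind forecast of -16.0 kcal/mol for the reaction energy in electronic energy between the separate, relaxed molecules of the two sides at ωB97M-V/def2-TZVP//B3LYP-D3(BJ)/def2-SVP in the gas phase came out 1.1 kcal/mol too low, which counts as a hit.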